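I read the drawing: `[CH2:1]=[CH:9][C:10](C)([O:3][c:7]1[cH:8][c:2](nc2c1c(C)nn2-c1ccccc1)C(F)(F)F)C>>Cc1c2c(N=[C:2]([C@H:8]([C:7]2=[O:3])[CH2:1][CH:9]=[C:10](C)C)C(F)(F)F)n(-c2ccccc2)n1`. O3 joins the ring carbon C7 to C10. C10 carries two methyl groups and the vinyl carbon C9. C1 is the methylene end of that vinyl group. C8 is the ring carbon next to C7, and it bears one hydrogen. Its other ring neighbour, C2, carries the trifluoromethyl group.

The step is a Claisen rearrangement of an allyl aryl ether.

Now I commit to the bonds. C1-C8 forms and C10-O3 breaks. C9-C10 becomes a double bond and C1-C9 becomes single. O3-C7 becomes a double bond. C7-C8 and C8-C2 each drop to a single bond.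

What should this cost? The forecaster reasoned that the ring would give up stabilisation in the product. It expected that loss to raise the barrier. The forecaster argued that several features should pull the barrier down again. It thought the two methyl groups on C10 would weaken the carbon-oxygen bond. It reasoned that the electron-poor ring would make the aryloxy fragment a better leaving partner.

The saddle point comes next. The forecaster judged that the tertiary carbon would favour bond breaking over bond formation. It expected C10-O3 to be strongly stretched. It reasoned that C8 would be hard to bond to, so C1-C8 should be long there.

I need two anchors. The computation gives C10-O3 of length 1.46 Å at the start of the path, and C1-C8 at 1.57 Å at the product end of the path. Now I look at the saddle point itself, which shows lengths of 2.25 Å for C1-C8 and 2.18 Å for C10-O3 in the transition structure. The guess of 2.50 Å for C1-C8 proved 0.25 Å too long. The forecast of 2.30 Å for C10-O3 turned out 0.12 Å too long.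

I turn from lengths to bond orders. Bond orders are Wiberg's, from GFN2-xTB. For the two bonds that form and break, I find C1-C8 with a bond order of 0.28 in the transition structure and C10-O3 with a bond order of 0.23. In the aryloxy fragment I read C7-C8 with a bond order of 1.18, C8-C2 with a bond order of 1.27 and O3-C7 with a bond order of 1.49. In the allyl unit I read C9-C10 with a bond order of 1.38 and C1-C9 with a bond order of 1.53.

Only now do I ask about energy.

A neural network potential named OrbMol v2 provided coordinates and energies. Gas-phase electronic energy is meant, counted from the path's first minimum, unless noted.

How high is the climb? I get a barrier of 31.4 kcal/mol. The blind guess of 28.0 kcal/mol for the barrier lay 3.4 kcal/mol too low. Where does the product sit? I read a reaction energy of 4.6 kcal/mol, from the first minimum to the last. The path started from one starting conformer. The potential approximates ωB97M-V in def2-TZVPD. To agree with DFT on similar steps, the energy of the saddle point was lowered by three tenths of a kcal/mol.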